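The drawing comes first: `c1cc(cc2ccc(O)cc21)-c1cc[c:5]([C@@H:3](O)C)cc1.c1ccc2c(C(=O)[N:7]([O:1])C2=O)c1>>O[C:3](C)[c:5]1ccc(cc1)-c1ccc2c(ccc(O)c2)c1.c1c2c(C(=O)[N:7](C2=O)[OH:1])ccc1`. On the left stands the substrate. C3 carries a methyl group, a hydroxyl group, H3 and the ring carbon C5, and that benzene ring bears a naphthalene unit with a hydroxyl group of its own. Beside it stands the phthalimide oxyl, with O1 on N7 and N7 between two carbonyl groups. In the drawing C3-H3 breaks and H3-O1 forms.

As drawn, the step is a hydrogen atom transfer to the phthalimide N-oxyl radical.

The forecaster was shown the drawings, the changing bonds, the method and what was asked, but no number. The forecaster reasoned that C3 was activated twice. A radical developing at C3 should spread into the biaryl ring through C5 and should also draw on the lone pair of the hydroxyl oxygen. That should make C3-H3 unusually weak for its kind. The forecaster judged the new oxygen-hydrogen bond to be fairly strong because the two carbonyl groups would make the nitrogen electron-poor. Some charge could also pass from the substrate to the electron-poor oxyl oxygen, and that should lower the barrier further. Against this, the forecaster argued that attractive contacts between the partners would be partly given up to bring O1 into a nearly linear approach to H3. The forecaster concluded with one figure for the barrier. For the geometry, the forecaster expected a slightly early transition state with H3 near the middle. It reasoned that C3-H3 should stretch by less than H3-O1 would exceed its own normal length. It concluded with one length for each of these two bonds.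

Now to the calculation: the zero is the two partners' complex, in gas-phase electronic energy. The source of both geometries and energies is a neural network potential, OrbMol v2. The potential approximates ωB97M-V with def2-TZVPD. Each electronic energy holds a correction from a small network taught on like steps at the potential's target DFT level.

The energy balance of the step comes to a -3.7 kcal/mol reaction energy from one end of the path to the other, where the products remain together as one complex. The climb comes out as a barrier of 16.7 kcal/mol. The blind forecast of 10.0 kcal/mol for the barrier came out 6.7 kcal/mol too low. The barrier counts from a single conformer and arrangement of the partners, and a lower one is not ruled out.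

Next, the structures. C3-C5 is drawn single on both sides, and so is N7-O1. The substrate side of the step shows C3-C5 at 1.51 Å at the path's start, C3-C5 measuring 1.48 Å at the transition state and C3-C5 measuring 1.40 Å at the path's product end. The oxyl side shows N7-O1 at 1.25 Å at the path's reactant end, N7-O1 measuring 1.31 Å in the transition structure and N7-O1 measuring 1.36 Å at the path's end.

Then the bond that breaks. The optimised structures have C3-H3 of length 1.10 Å at the reactant end and C3-H3 measuring 1.26 Å at the transition state. The forecast of 1.27 Å for C3-H3 lay 0.01 Å too long.

On the new bond, the computed structures have H3-O1 of length 0.98 Å at the product end and H3-O1 measuring 1.32 Å at the saddle. The guess of 1.24 Å for H3-O1 came out 0.08 Å too short. Electronic energies include no zero-point energy, and a hydrogen moves in this step. The drawing leaves out a hydrogen bond from the former H3 to a hydroxyl oxygen (one bond from C3), present at the end.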